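How far along its path does the saddle point of the step `Fc1ccccc1[C:8]([CH:3]=[C:10]=[O:1])=[O:5].C[C:4]#[C:2]C>>C[c:4]1[o:5][c:8](-c2ccccc2F)[cH:3][c:10](=[O:1])[c:2]1C` lie, and where does that place it among the steps of its class?

Two bonds have to be made, O5-C4 and C10-C2, and none has to be broken: the other bonds that take part change only in order. The step drawn here, read from left to right, is a [4+2] cycloaddition of an alpha-oxoketene with an alkyne to a 4H-pyran-4-one.

The first reactant, `[O:1]=[C:10]=[CH:3][C:8](=[O:5])c1ccccc1F`, holds a chain of four atoms, O5, C8, C3 and C10. O5 is double-bonded to C8, C8 is singly bonded to C3, and C3 is double-bonded to C10, which carries O1 by a second double bond. C8 bears the fluorophenyl group, with the fluorine on the ring carbon next to the one bound to C8. C3 bears one hydrogen, and C10 bears no group beyond O1. The second reactant, `C[C:4]#[C:2]C`, is a symmetric alkyne: C4 and C2 are joined by a triple bond, and each of the two carries one methyl group. Its two ends are therefore alike as drawn, while the two ends of the chain are an oxygen and a ketene carbon.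

The account of the step runs along that chain. O5 bonds to C4 and C10 bonds to C2, and both new bonds arise in the same step. Written with alternating bonds, the product has these further changes: O5-C8 drops to a single bond, C8-C3 rises to a double bond, C3-C10 drops to a single bond, and C4-C2 drops to a double bond. O1 stays on C10 as a carbonyl oxygen. The product, `C[c:4]1[o:5][c:8](-c2ccccc2F)[cH:3][c:10](=[O:1])[c:2]1C`, has a six-membered ring that runs O5, C4, C2, C10, C3, C8. In it the fluorophenyl group stands on C8, next to the ring oxygen, the hydrogen stands on C3, and the two methyl groups stand on the neighbours C4 and C2, with C2 next to the carbonyl carbon C10.

How far a bond has come means the share that it has made of its change in Wiberg bond order between the path's two ends; energies are electronic, at B3LYP-D3(BJ)/def2-SVP, in the gas phase, counted from the complex of the two partners. 21.8 kcal/mol is the barrier, -52.7 kcal/mol the reaction energy. The saddle point in numbers: O5-C4 2.37 Å (bond order 0.11) and C10-C2 1.89 Å (bond order 0.46). The 102 steps of its class, computed alike, have a median of 24% for how far the two forming bonds have come at the saddle point, and eight of ten lie between 15% and 27%; here it is 27% on the mean: this step lies at the upper edge of that span, within a point of its end. These steps split at their median reaction energy, -58.8 kcal/mol: the more downhill half has its saddle points at a median of 21%, the other half at 26%: in this class the bonds have come less far at the saddle points of the more downhill steps; this step is of the less downhill half. Three classes computed alike, in the order of their median reaction energies, each with that median and with the median of how far the bonds have come at its saddle points: this step's own class, 102 steps: -58.8 kcal/mol, 24%; 32 steps of the kind a cycloreversion of a primary ozonide to a carbonyl oxide and a carbonyl compound: -10.1 kcal/mol, 54%; 70 steps of the kind a 1,5-electrocyclisation of a vinyldiazo compound to a 3H-pyrazole: -2.4 kcal/mol, 41%. Over the steps of this step's class the bond in O5-C4's place is the further along at the saddle point in 0 of every 100, the one in C10-C2's place in 81; in 19 the two are level or no call can be made; in this step C10-C2 is the further along. Within 9 points of the median of this step's class: there lie eight of ten or more of its steps, and so much a next step of the class has to allow for; less far the more downhill that next step is. At the more reliable ωB97M-V/def2-TZVP the median reaction energy for the 1,5-electrocyclisation of a vinyldiazo compound to a 3H-pyrazole would be about -9 kcal/mol in place of -2.4 kcal/mol.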